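`[C@H]1(c2ncccc2CCC1)N(C[C@H]1NC[CH2:3][N:2]([C:6](=[O:1])[c:4]2occc2)[CH2:5]1)CCCCN`

I start with the rings. A piperazine sits at the centre. Its ring nitrogen N2 carries the carbonyl carbon C6, and C6 carries a furan ring through C4. The opposite ring nitrogen stays a secondary amine. The ring carbon beside C5 carries a methylene arm to a tertiary amine. That amine also holds an aminobutyl chain and a saturated ring fused to a pyridine. Here is the whole molecule: `[C@H]1(c2ncccc2CCC1)N(C[C@H]1NC[CH2:3][N:2]([C:6](=[O:1])[c:4]2occc2)[CH2:5]1)CCCCN`. The origin of energies and coordinates is the neural network potential OrbMol v2. I read the moving part as C6-N2, with O1 and C4 on the carbon and C3 and C5 on the nitrogen. The step is a turn about the carbon-nitrogen bond of a tertiary amide.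

The forecaster was given the kind of step, the drawing and a short note on the start, and no number. It took C6-N2 as the partial double bond of a tertiary amide, and it saw the barrier as the cost of breaking the overlap between the lone pair on N2 and the carbonyl. It reasoned that the electron-rich furan ring competed with N2 for the carbonyl, weakened the ground-state amide resonance and still donated at the saddle point, which brought the barrier below that of an ordinary dialkyl amide. It judged that C3 and C5, tied back in the ring, added little strain to relieve or create. For the end forms, it saw only a change in which ring methylene faced O1 and which faced the furan, and it thought the difference small. It allowed that a contact between the flexible side chain and O1 might help the chosen start, and it put the end slightly higher. At the saddle point it pictured N2 pyramidalising and losing its conjugation, which stretched C6-N2 toward a single bond between a carbonyl carbon and an amine nitrogen.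

Now the energies. The scale is gas-phase electronic energy, from the starting form. I read an 11.7 kcal/mol barrier. The path began from one initial conformer. The guess for the barrier, 14.5 kcal/mol, lay 2.8 kcal/mol too high. The profile also holds a barrier of 14.0 kcal/mol for the way back. Counted from the start, the final form is 2.3 kcal/mol lower. The guess for end minus start, 0.3 kcal/mol, was 2.6 kcal/mol too high. OrbMol v2 stands in for ωB97M-V with def2-TZVPD.

Now I follow the geometry. C6-N2 is 1.36 Å in the first minimum, 1.43 Å at the transition state and 1.36 Å in the second minimum. On the axis at the transition state the forecaster named 1.45 Å, which is 0.02 Å too long. At the saddle point the sum of the three bond angles at N2 comes to about 335°; it is 359° in the first minimum and 360° in the second minimum. At the saddle point both groups on N2 lean toward O1, one on each face of the carbonyl plane. Next I take the dihedrals. The dihedral angle O1-C6-N2-C5 goes from about 10° in the first minimum to 56° in the transition structure and to about 165° in the second minimum. The dihedral angle O1-C6-N2-C3 passes from about 180° in the first minimum to -72° in the transition structure and to about -10° in the second minimum. The side of O1 is held by C5 in the first minimum and by C3 in the second minimum. The carbonyl comes last. C6-O1 passes from 1.22 Å in the first minimum to 1.21 Å at the transition state and to 1.22 Å in the second minimum. C6-C4 turns as well on the way. C6-C4 runs from 1.49 Å through 1.46 Å in the transition state to 1.49 Å. Only one of the two ways over the top was followed.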